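Question: how does the barrier of the rearrangement `[H]/N=[C:6](/N)[O:2]/[C:4](N)=[NH+:1]\[CH2-:5]>>[H]/N=[C:6](/N)[CH2:5][NH:1][C:4](N)=[O:2]` change when the energies are taken at other levels on unchanged structures?

Answer. In the reactant `[H]/N=[C:6](/N)[O:2]/[C:4](N)=[NH+:1]\[CH2-:5]` the oxygen O2 joins two carbon atoms. One of them, C6, carries an amino group and an imine nitrogen with its hydrogen. The other, C4, carries an amino group and is doubly bonded to N1. N1 bears a hydrogen and a formal positive charge, and next to it sits the methylene carbon C5 with a formal negative charge. In the product `[H]/N=[C:6](/N)[CH2:5][NH:1][C:4](N)=[O:2]` the methylene carbon is attached to C6, and O2 is the oxygen of a carbonyl group on C4. Reading one structure against the other gives the changes. C5-C6 forms. C6-O2 breaks. C4-O2 rises to a double bond. N1-C4 drops to a single bond. At the saddle point the reacting atoms form a ring of five atoms, namely C5, N1, C4, O2 and C6.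

The saddle point and the minima on both sides of it were optimised at B3LYP-D3(BJ)/def2-SVP in the gas phase, and each of the other levels is a single point on those structures. As a convention, energies are given in electronic energy at B3LYP-D3(BJ)/def2-SVP in the gas phase, unless something else is named, and a barrier is counted from the minimum at the reactant end of the path.

Two things are open. By how much does the barrier move on going to each of the other two levels, and in which direction? How high is it then at each level?

The shifts are taken in turn, beginning with the level that keeps the basis set. Set against B3LYP-D3(BJ)/def2-SVP, B3LYP/def2-SVP//B3LYP-D3(BJ)/def2-SVP moves the barrier, counted from the minimum at the reactant end of the path, by 0.0 kcal/mol, which counts as about the same, both in electronic energy in the gas phase. For the remaining level, set against B3LYP-D3(BJ)/def2-SVP, ωB97M-V/def2-TZVP//B3LYP-D3(BJ)/def2-SVP lowers the barrier, counted from the minimum at the reactant end of the path, by 3.6 kcal/mol, both in electronic energy in the gas phase.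

Now the heights themselves, in the same order of levels. The calculation gives that, keeping the structures of the saddle point and of the minima on both sides as B3LYP-D3(BJ)/def2-SVP gave them, the barrier in electronic energy above the minimum at the reactant end of the path in the gas phase is 13.0 kcal/mol at B3LYP-D3(BJ)/def2-SVP, 13.0 kcal/mol at B3LYP/def2-SVP and 9.4 kcal/mol at ωB97M-V/def2-TZVP.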